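In `[CH:7]#[N+:4][CH2-:6].COC[CH:8]=[CH2:9]>>COC[C@H:8]1[CH:7]=[N:4][CH2:6][CH2:9]1`, hydrogen alone sits on C7 and C6 of the ylide and on the terminal carbon C9 of the alkene, and a methoxymethyl group sits on C8. The step drawn here, read from left to right, is a 1,3-dipolar cycloaddition of a nitrile ylide to an alkene. In `[CH:7]#[N+:4][CH2-:6]`, C7 is triply bonded to N4, which carries the formal positive charge, and N4 is singly bonded to C6, which carries the formal negative charge. In `COC[CH:8]=[CH2:9]`, a double bond joins C8 and C9, and one methylene carbon separates C8 from the ether oxygen. Two bonds form, C7-C8 and C6-C9, and C8-C9 drops to a single bond. The product `COC[C@H:8]1[CH:7]=[N:4][CH2:6][CH2:9]1` is a five-membered ring with a carbon-nitrogen double bond at C7; C8 is now a stereocentre bearing the methoxymethyl group and one hydrogen. Electronic energies in the gas phase, barriers from the separated molecules; both levels on geometries from B3LYP-D3(BJ)/def2-SVP. The barrier of this step: 7.0 kcal/mol at M06-2X/def2-TZVP; 6.8 kcal/mol at ωB97M-V/def2-TZVP; the move, -0.2 kcal/mol. The class's own record, 105 steps computed alike: a median move of -0.2 kcal/mol, eight of ten from -0.5 kcal/mol to +0.1 kcal/mol: this step lies inside that span. A small median move, -0.2 kcal/mol: the allowance is what to mind; what carries over to a next step computed alike is the barrier at M06-2X/def2-TZVP plus the class's median, with an allowance of 0.3 kcal/mol, as an estimate of the barrier at ωB97M-V/def2-TZVP: in the class itself that held for eight of ten or more of the steps. With nothing added this step's barriers at M06-2X/def2-TZVP and at ωB97M-V/def2-TZVP lie 0.2 kcal/mol apart; the class's median added gives a sum of 6.8 kcal/mol, 0.0 kcal/mol away: within the allowance. This step belongs to the 105 steps counted.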